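The bonds at stake in `C/[CH:4]=[C:1](/O)[C:5](=[O:8])[NH:9]C>>C[CH:4]([C:1](O)=[C:5]=[O:8])[NH:9]C` are N9-C4 and N9-C5. N9-C4 forms, and N9-C5 breaks.

The class of this step gathers steps that start from one molecule, drawn from two public data sets and recomputed at one level, in each of which, as here, a carbon-nitrogen bond forms, a carbon-nitrogen bond breaks, a carbon-carbon single bond becomes a double bond and a carbon-carbon double bond becomes a single bond. Membership goes by the changing bonds and by which of them share an atom, not by what else the molecule bears; the largest member has 9 non-hydrogen atoms.

The starting molecule is an enol and a secondary amide in one, built on a four-carbon chain. C4 carries a methyl group and one hydrogen and is doubly bonded to C1. C1 carries a hydroxyl group and is singly bonded to C5, the amide carbon. C5 has a double bond to O8 and a single bond to N9, and N9 carries one hydrogen and a methyl group. C1 is the carbon between C4 and C5, the two carbons that share N9 across the equation. In the same step, C1-C4 drops to a single bond and C5-C1 rises to a double bond. Four of the five labelled atoms form a ring at the saddle point, and the other labelled atom lies outside it. The product is a ketene, with C5 bonded to C1 and O8 alone. C4 now bears the nitrogen as a secondary amine, beside its methyl group and its hydrogen.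

One level throughout, B3LYP-D3(BJ)/def2-SVP, gas phase, geometries and harmonic frequencies included; in this class one molecule passes through the saddle point; each barrier is taken from the minimum at the reactant end of the path. The zero-point energy is the vibrational energy left at absolute zero; the saddle point's share less the starting point's is added to the electronic barrier. This step's barrier goes from 65.4 kcal/mol in electronic energy to 63.4 kcal/mol with zero-point energy: by -2.0 kcal/mol. 165 steps counted for the class: a median correction of -1.8 kcal/mol, four in five between -2.9 kcal/mol and -1.1 kcal/mol; this step's correction lies inside that range. Taking 1.8 kcal/mol off the electronic barrier of each of these steps gave the one with zero-point energy to within 1.1 kcal/mol in at least four cases in five: the margin to keep. Tried on this step: 65.4 kcal/mol with 1.8 kcal/mol taken off comes to 63.6 kcal/mol; the calculation gives 63.4 kcal/mol: 0.2 kcal/mol off, inside the margin.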